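`CC(=O)OC[N+:7]([BH3-:5])=[CH2:2]>>CC(=O)OC[N:7]([BH2:5])[CH3:2]`

`COc1ccc([N+:7]([BH3-:5])=[CH2:2])cc1>>COc1ccc([N:7]([BH2:5])[CH3:2])cc1`

Each of the two reactions drawn here, read from left to right, is a hydride shift from boron to carbon in the Lewis adduct of a borane and an imine.

Same core in both: boron B5 is bonded to N7, and N7 carries a double bond to the methylene carbon C2. Boron holds three hydrogens, one of them H5, and the drawing puts a formal plus on N7 and a formal minus on B5. H5 is the atom that changes partners: H5-C2 forms, B5-H5 breaks, and C2-N7 drops to a single bond.

The one group that differs is the third substituent on N7. It sits next to the reacting atoms: N7 is bonded to C2, which takes up H5, and to B5, which gives it up. In the acetoxymethyl member, N7 bears a methylene carbon linked through oxygen to an acetyl group, making an ester. In the 4-methoxyphenyl member, N7 bears a benzene ring directly, with a methoxy group at the ring position opposite N7.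

Products: C2 ends as a methyl group on N7, B5 keeps two hydrogens and stays bonded to N7, and both formal charges are gone.

All barriers here are electronic energies in the gas phase; a barrier means, for both members, the height above the reactant at its lowest located minimum; the energies at both levels rest on the geometries optimised at B3LYP-D3(BJ)/def2-SVP; a gap is called only where it is larger than 1.0 kcal/mol.

For the acetoxymethyl member the barrier at M06-2X/def2-TZVP is 26.8 kcal/mol, for the 4-methoxyphenyl member it is 27.5 kcal/mol: the two lie 0.7 kcal/mol apart, too close to call.

At ωB97M-V/def2-TZVP one finds a barrier of 26.1 kcal/mol for the acetoxymethyl member and of 27.5 kcal/mol for the 4-methoxyphenyl member; the acetoxymethyl member's is the lower by 1.4 kcal/mol.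

The barriers move by -0.7 kcal/mol for the acetoxymethyl member and by 0.0 kcal/mol for the 4-methoxyphenyl member between M06-2X/def2-TZVP and ωB97M-V/def2-TZVP; the 4-methoxyphenyl member's barrier less the acetoxymethyl member's makes a gap of +0.7 kcal/mol before the change and of +1.4 kcal/mol after, a move of 0.7 kcal/mol.

Taking the counted pairs of the class together, 115 pairs of 80 reactions, a gap moves by 0.4 kcal/mol in the median where a barrier moves by 0.5 kcal/mol (sizes alone), and by 0.8 kcal/mol or less in eight pairs of ten; where the gap is called at M06-2X/def2-TZVP, in 73 pairs, the order holds at ωB97M-V/def2-TZVP in 70, turns in none and is too close to call in 3; this pair is among those counted.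

Should a further pair of this class come up, carry the gap over from M06-2X/def2-TZVP to ωB97M-V/def2-TZVP unchanged and allow 0.8 kcal/mol, which covers eight cases of ten; a single barrier moves further, though by less than twice as much: 0.5 kcal/mol in the median against 0.4 kcal/mol; these numbers are on the change of level alone, not on how true either level is.

The gap of this pair moves by 0.7 kcal/mol, which lies within the 0.8 kcal/mol of eight in ten; at M06-2X/def2-TZVP the two are too close to call; at ωB97M-V/def2-TZVP the acetoxymethyl member has the lower barrier.

How often such an estimate holds was counted on some computed cases of the class; for further cases it may hold less often.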